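What changes in the bonds of the step `O(CCc1nc(-c2ccccc2)oc1C)c1cc2CC[C@H](c2cc1)[CH:3]OC.O(C)C([CH:9]=[CH2:5])=O>>[C@@H]1([C@@H:3]([CH2:5][CH:9]C(=O)OC)OC)CCc2cc(OCCc3c(oc(n3)-c3ccccc3)C)ccc12`, and how high is its barrier?

One bond has to form, C3-C5, and none has to break as drawn. C5-C9 turns into a single bond. The change drawn is an addition of a carbon radical to an alkene bearing an acceptor group.

C3 carries a methoxy group and a hydrogen, and its third bond goes to a ring carbon. That ring has five members and shares an edge with a benzene ring; an ether chain on the benzene ring holds an oxazole bearing a methyl group and a phenyl group. In the methyl acrylate, C5 is the methylene end and C9 bears the ester group. In the product, C9 is the radical carbon, next to that ester group.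

How far apart are C3 and C5 at the transition state? How far has C5-C9 stretched there, set beside the two minima?

For the new bond, the calculation shows a C3-C5 distance of 2.38 Å at the saddle point and C3-C5 at 1.53 Å at the product end of the path. For the alkene bond, the optimised structures have C5-C9 at 1.32 Å at the start of the path, C5-C9 at 1.35 Å in the transition state and C5-C9 at 1.48 Å at the path's end.

How high is the barrier, and how much energy lies between the two sides? For what comes now, barriers start from the complex of the two partners, in gas-phase electronic energy. A neural network potential named OrbMol v2 gave both energies and geometries. The calculation puts the step at a 2.8 kcal/mol barrier. The step as a whole has a reaction energy of -24.0 kcal/mol between the two end minima. The start is one located arrangement of the partners, in one conformer, which need not be the lowest. The potential stands in for ωB97M-V/def2-TZVPD.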